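`N#Cc1cccc([C:5]#[N+:6][O-:4])c1.C[C:2]1=[CH:9]C1`

Bonds to make and break, by label: C5-C9 forms, joining the aryl-bearing carbon of one molecule to the hydrogen-bearing ring carbon of the other, and O4-C2 forms, joining the oxygen to the methyl-bearing ring carbon. Nothing breaks outright as drawn. C5-N6 drops from a triple to a double bond, and C9-C2 drops to a single bond.

The two molecules are the nitrile oxide `N#Cc1cccc([C:5]#[N+:6][O-:4])c1` and the cyclopropene `C[C:2]1=[CH:9]C1`. In the nitrile oxide, C5, N6 and O4 form a chain with C5 and O4 at its ends; N6 carries a formal positive charge and O4 a formal negative charge. C5 has one other substituent, a benzene ring, and that ring carries a cyano group meta to C5. In the cyclopropene, a three-membered ring holds C2, C9 and one methylene carbon, with the double bond between C2 and C9. C2 carries a methyl group and C9 a hydrogen. The methylene carbon is bonded to both of them.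

At the transition state, the reacting atoms C2, C9, C5, N6 and O4 form a ring of five atoms.

The product `C[C@@:2]12C[C@@H:9]1[C:5](c1cccc(C#N)c1)=[N:6][O:4]2` is a neutral bicycle with no formal charges: a five-membered ring of O4, N6, C5, C9 and C2, fused to the three-membered ring along C9-C2. The methyl group ends up on C2, a ring-fusion carbon that also bears O4. C9 keeps its hydrogen and is the other ring-fusion carbon. The methylene carbon remains in the three-membered ring. C5 keeps the benzene ring, with its cyano group still meta to C5, and holds the double bond to N6.

A card of this reaction's class is counted over 54 reactions that we have computed ourselves, each with a path that joins its two ends; each is, as drawn, a 1,3-dipolar cycloaddition of a nitrile oxide to an alkene; all of them pair a nitrile oxide with a cyclopropene. At ωB97M-V/def2-TZVP//B3LYP-D3(BJ)/def2-SVP in the gas phase, all energies are electronic; a barrier counts from the separated molecules. The card's median barrier is 9.7 kcal/mol, and eight of ten of its barriers lie between 8.6 kcal/mol and 12.7 kcal/mol. With each member left out in turn, the median of the others misses its barrier by 1.4 kcal/mol on the mean and comes within two kcal/mol for 70% of them. This reaction's own estimate, made without it, is 9.7 kcal/mol. Its calculated barrier is 9.2 kcal/mol. Against the card's middle eight tenths this barrier lies inside the span. The estimate is 0.5 kcal/mol too high; this miss is smaller than the card's mean error, 1.4 kcal/mol. At the saddle point, C5-C9: between 2.26 Å and 2.31 Å in eight of ten of the card's reactions, 2.28 Å by the card's estimate, 2.29 Å in the calculation; O4-C2: between 2.35 Å and 2.52 Å in eight of ten of the card's reactions, 2.43 Å by the card's estimate, 2.49 Å in the calculation. As judged by how far its bonds have changed, the saddle point is early.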